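`C=C(C(=O)OC)/[CH:4]=[CH:3]\[CH:2]=[CH:9]/[CH3:8]>>C=C(C(=O)OC)[CH2:4]/[CH:3]=[CH:2]\[CH:9]=[CH2:8]`

`C=C(F)/[CH:4]=[CH:3]\[CH:2]=[CH:9]/[CH3:8]>>C=C(F)[CH2:4]/[CH:3]=[CH:2]\[CH:9]=[CH2:8]`

The two reactions drawn here belong to one class: read from left to right, each is a [1,5]-sigmatropic hydrogen shift.

One group separates the two starting materials: the methoxycarbonyl member carries a methoxycarbonyl group where the fluoro member carries a fluoro group, on the same carbon, and every other atom is drawn alike. Each molecule is an open-chain triene. A terminal methylene is double-bonded to the carbon that bears the group; that carbon is joined to C4, and the chain runs on through C3, C2 and C9 to the methyl carbon C8. In both reactions the hydrogen H8 leaves the methyl end and arrives at C4: H8-C4 forms and H8-C8 breaks. Along the chain, C8-C9 rises to a double bond, C2-C3 rises to a double bond, C9-C2 drops to a single bond and C3-C4 drops to a single bond. The changed group stands on no labelled atom: its carbon neither gains nor loses a bond, and it lies next to C4, the atom that takes up H8. In each product C4 is a methylene carbon linking the alkene that bears the group to a diene running through C3, C2, C9 and C8, with C8 as its methylene end.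

The barriers are told in electronic energy, all of them at B3LYP-D3(BJ)/def2-SVP; no lower barrier is named where the two lie within 1.0 kcal/mol; no structure is optimised anew in the solvent model: the geometries are the gas-phase ones; either member's barrier starts from the reactant at its lowest located minimum. For the methoxycarbonyl member the barrier in the gas phase is 37.1 kcal/mol, for the fluoro member it is 40.0 kcal/mol; the gap is 2.9 kcal/mol, and the lower barrier is the methoxycarbonyl member's. In a conductor-like polarizable continuum model of acetonitrile the barrier is 37.6 kcal/mol for the methoxycarbonyl member and 40.5 kcal/mol for the fluoro member; the methoxycarbonyl member's is the lower by 2.9 kcal/mol. Set against the gas phase, the conductor-like model of acetonitrile moves the methoxycarbonyl member's barrier by +0.5 kcal/mol and the fluoro member's by +0.5 kcal/mol; the gap, the fluoro member's barrier less the methoxycarbonyl member's, stays at +2.9 kcal/mol: no move, to the tenth. Over 146 counted pairs, made of 105 reactions of this class, the same change of medium moves a barrier by 0.4 kcal/mol in the median and a pair's gap by 0.2 kcal/mol, sizes without sign; eight of ten gaps move by 0.6 kcal/mol or less; of the 58 pairs whose gap is called in the gas phase, the order is kept in the conductor-like model of acetonitrile by 53, turned round by none and too close to call for 5; this pair is one of those counted. Turning to a further pair of the class, the gap in the gas phase stands for the gap in the conductor-like model of acetonitrile, give or take 0.6 kcal/mol in eight cases of ten; the barriers themselves move at least twice as far: 0.4 kcal/mol in the median against 0.2 kcal/mol; how true the continuum model is lies outside these numbers. The gap of this pair moves by 0.0 kcal/mol, which lies within the 0.6 kcal/mol of eight in ten; the order of the two holds, with the methoxycarbonyl member the lower in the gas phase as in the conductor-like model of acetonitrile.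

How often such an estimate holds was counted on some computed cases of the class; for further cases it may hold less often.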